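`CN(C)C(=O)[CH2:6][C:7](C)(C)[N+:1](=[O:5])[O-:9]`

A: Read the groups first. C7 is a quaternary carbon: it carries two methyl groups and, through N1, the nitro group. Its neighbour C6 is a methylene carbon that carries the dimethylamide carbonyl group, and H6 is one of its two hydrogens. In the nitro group, N1 bears the formal positive charge and O9 the formal negative charge.

B: And the step as drawn?

A: It runs `CN(C)C(=O)[CH2:6][C:7](C)(C)[N+:1](=[O:5])[O-:9]>>CN(C)C(=O)[CH:6]=[C:7](C)C.[N:1](=[O:5])[OH:9]`. The step drawn here, read from left to right, is a five-centre loss of nitrous acid from a nitroalkane.

B: Which bonds have to change?

A: H6-C6 breaks, H6-O9 forms and C7-N1 breaks, while C6-C7 rises to a double bond.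

B: Where was the saddle point located, and what shape does it have?

A: It was optimised at B3LYP-D3(BJ)/def2-SVP in gas phase, as were the minima on both sides. It is s-cis: the non-reacting carbonyl group on C6 has its oxygen on the same side of its bond to C6 as the forming double bond C6-C7.

B: Every other level is then a single point on those geometries. What does each one do to the barrier, and how high is the barrier at each level?

A: For the energies, what follows is electronic energy at B3LYP-D3(BJ)/def2-SVP in the gas phase, with each barrier counted from the reactant at its lowest located minimum, wherever nothing else is named. Take the shifts now, with M06-2X/def2-TZVP as the first level. In electronic energy in the gas phase, the change from B3LYP-D3(BJ)/def2-SVP to M06-2X/def2-TZVP//B3LYP-D3(BJ)/def2-SVP raises the barrier, counted from the reactant at its lowest located minimum, by 4.8 kcal/mol.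

B: And ωB97X-D/6-311+G(d,p)?

A: In electronic energy in the gas phase, the change from B3LYP-D3(BJ)/def2-SVP to ωB97X-D/6-311+G(d,p)//B3LYP-D3(BJ)/def2-SVP raises the barrier, counted from the reactant at its lowest located minimum, by 3.4 kcal/mol.

B: Those are differences. What are the barriers themselves?

A: On the geometries optimised at B3LYP-D3(BJ)/def2-SVP, the saddle point's and those of the minima on both sides, the barrier in electronic energy above the reactant at its lowest located minimum in the gas phase comes to 40.4 kcal/mol at B3LYP-D3(BJ)/def2-SVP, 45.2 kcal/mol at M06-2X/def2-TZVP and 43.8 kcal/mol at ωB97X-D/6-311+G(d,p).

B: Now the other end of the step. What lies between the reactant and the two products once they have separated?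

A: The geometry's own level gives a reaction energy of 25.7 kcal/mol at B3LYP-D3(BJ)/def2-SVP in the gas phase, in electronic energy, between the separate, relaxed molecules of the two sides.

B: And the next level?

A: There the calculation has a reaction energy of 22.1 kcal/mol at M06-2X/def2-TZVP//B3LYP-D3(BJ)/def2-SVP in the gas phase, in electronic energy, between the separate, relaxed molecules of the two sides.

B: The last one?

A: That leaves a reaction energy of 24.2 kcal/mol at ωB97X-D/6-311+G(d,p)//B3LYP-D3(BJ)/def2-SVP in the gas phase, in electronic energy, between the separate, relaxed molecules of the two sides.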